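We begin with what the forecaster could see: the drawn structures and the list of bonds that change. What it could not see was any number from the calculation. Let us put the reaction on the board: `C=[C:3](C)[C:2](=[O:4])[C:6](=C)C>>[O+:4]#[C-:2].C=[C:3](C)[C:6](=C)C`. C2 carries O4 and is bonded to C3 and C6. C3 and C6 each carry a methyl group and a methylene end. C2-C3 and C2-C6 break and C3-C6 forms, so C2 leaves with O4 as carbon monoxide, and the two halves that stay behind join into a diene.

The forecaster reasoned that this direct loss of carbon monoxide should be a hard step. It reasoned that two strong carbon-carbon bonds would have to be substantially broken before the new bond could form. The forecaster thought that the vinyl and methyl groups would help only somewhat. The forecaster concluded that the barrier would be high, and that the diene would offer no special reward.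

Next comes the shape of the saddle point. The forecaster pictured the molecule as symmetric about the carbonyl, and it expected an essentially symmetric transition state. C2-C3 and C2-C6 should be stretched to a similar degree, and the C3-C6 distance should already be bonding. The forecaster assumed that the new bond would need to be well developed to make up for the two being lost. The forecaster judged that so much reorganisation would put the transition state late, and that a product side not strongly downhill would push the same way.

Now we turn to the calculation, and we ask how high the climb is. What follows is electronic energy at ωB97M-V/def2-TZVP on geometries from B3LYP-D3(BJ)/def2-SVP in the gas phase wherever nothing else is named, with each barrier counted from the minimum at the reactant end of the path. With the saddle point and the minima on both sides kept as optimised at B3LYP-D3(BJ)/def2-SVP, the barrier in electronic energy above the minimum at the reactant end of the path in the gas phase comes to 92.7 kcal/mol at B3LYP-D3(BJ)/def2-SVP, 94.0 kcal/mol at M06-2X/def2-TZVP and 94.9 kcal/mol at ωB97M-V/def2-TZVP. The blind forecast of 72.0 kcal/mol for the barrier in electronic energy above the minimum at the reactant end of the path at ωB97M-V/def2-TZVP//B3LYP-D3(BJ)/def2-SVP in the gas phase lies 22.9 kcal/mol under the calculated value. For the step as a whole, the calculation gives a reaction energy in electronic energy between the minima at the two ends of the path at ωB97M-V/def2-TZVP//B3LYP-D3(BJ)/def2-SVP in the gas phase that comes to 5.2 kcal/mol.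

What do the two breaking bonds look like at the top? We start from the reactant end, which has a C2-C3 distance of 1.50 Å at the reactant end of the path and a C2-C6 distance of 1.50 Å. The optimised transition state has a C2-C3 distance of 2.32 Å at the transition state. The forecast of 2.05 Å for C2-C3 is 0.27 Å shorter than the calculated value. On the other side of the carbonyl carbon we find a C2-C6 distance of 1.39 Å. The forecast of 2.05 Å for C2-C6 is 0.66 Å longer than the calculated value. The forecast of an essentially symmetric transition state does not hold: C2-C3 has stretched, while C2-C6 has shortened. The new bond comes in with a C3-C6 distance of 2.08 Å, and the diene end of the path has a C3-C6 distance of 1.49 Å at the product end of the path. The saddle point carries a single imaginary frequency of 577i cm-1, and of the stretching of the three forming and breaking bonds in the imaginary mode, C3-C6 makes up 90%.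

How far has each bond come? The charges are IAO charges and the bond orders are of Wiberg's kind, in the IAO basis, at B3LYP-D3(BJ)/def2-SVP. One atom to watch is C2, with 0.34 e on C2 at the reactant end of the path and 0.46 e on C2 at the transition state. On the board we write a C2-C3 bond order of 0.22, a C2-C6 bond order of 1.21 and a C3-C6 bond order of 0.34. The carbonyl unit shows a C2-O4 bond order of 2.12. Bond by bond, C2-C3 stands at 78% of its change in bond order. C3-C6 stands at 33% of its change in bond order. C2-C6 stands at -21% of its change in bond order. On average the three forming and breaking bonds stand at 30% of their change in bond order. The blind forecast that the transition state would be late does not hold: the transition state is early.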